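At the reactant end two molecules lie side by side with every bond still as drawn. One is `Cl[C:4](=[CH2:6])[CH:1]=[O:9]`, a chain of four reacting atoms: the methylene carbon C6, the chlorine-bearing C4, the aldehyde carbon C1 and the oxygen O9. The other is `C1CO[CH:5]=[CH:2]C1`, a ring of six atoms in which C5, the carbon next to the ring oxygen, is doubly bonded to C2.

What has to happen to reach `Cl[C:4]1=[CH:1][O:9][C@@H:5]2OCCC[C@@H:2]2[CH2:6]1`? C6-C2 forms and O9-C5 forms. Inside the chain C6-C4 drops to a single bond, C4-C1 rises to a double bond, and C1-O9 drops to a single bond. In the other partner C2-C5 drops to a single bond. The six reacting atoms make up a ring of six atoms at the transition state, and the arrangement is exo.

Three things are open. Where on the path does the transition state lie? How high is it? And do the two new bonds close in step, or one after the other?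

Two conventions are needed for what comes. For the bonds, by bond order is meant the Wiberg bond order in the IAO basis, by charge the IAO charge. For the energies, barriers are counted from the complex of the two partners; unless something else is named they are given in electronic energy, in the gas phase, at B3LYP-D3(BJ)/def2-SVP.

Where do the two ends of the chain stand relative to C2 and C5 at the start of the stretch? In the calculation, at 1% of the stretch of the path in which the bonds change the electronic energy at B3LYP-D3(BJ)/def2-SVP in the gas phase is 12.5 kcal/mol above the complex of the two partners, with C6-C2 at 2.54 Å (bond order 0.09), O9-C5 at 2.67 Å (0.03).

Further along comes the top of the profile, and the thing to look at there is its place on the path. The computed path shows that the transition state lies at 36% of the stretch of the path in which the bonds change. Measured another way, judged by how far the bond changes have come, the transition state is early.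

How high is that top? The climb comes out as a barrier of 22.7 kcal/mol in electronic energy above the complex of the two partners at B3LYP-D3(BJ)/def2-SVP in the gas phase. On the same geometries the second method gives a barrier of 26.5 kcal/mol in electronic energy above the complex of the two partners at ωB97M-V/def2-TZVP//B3LYP-D3(BJ)/def2-SVP in the gas phase.

Is there any stop on the way across? The profile answers this plainly: the path has a single stage.

Beyond the top, the two contacts are again the thing to watch, the carbon-carbon one at the methylene end and the carbon-oxygen one at the aldehyde end. Toward the product side, at 75% of the stretch of the path in which the bonds change the electronic energy at B3LYP-D3(BJ)/def2-SVP in the gas phase is 8.7 kcal/mol above the complex of the two partners, with C6-C2 at 1.57 Å (bond order 0.94), O9-C5 at 1.94 Å (0.55).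

That leaves the question of sequence between the two new bonds. One measure is the place where each has made one half of its change. For the carbon-carbon contact, C6-C2 is half changed at 35% of the stretch of the path in which the bonds change. For the carbon-oxygen contact, O9-C5 is half changed at 66% of that stretch. As for the sequence as a whole, along the path O9-C5 lags behind C6-C2.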